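We begin at the reactant end of the path, with every bond as it is drawn, and we put the whole step on the board: `C[SiH2:3][CH2:4]/[CH:7]=[CH:5]/Br>>C[SiH2:3][C@H:5](Br)[CH:7]=[CH2:4]`. As drawn, from left to right, this step is a 1,3-silyl shift of an allylsilane. On the left, Si3 carries a methyl group and two hydrogens, and its fourth bond goes to C4, a methylene carbon. C4 is joined to C7, and C7 is joined by a double bond to C5, which bears the bromine. On the right, Si3 sits on C5. That carbon now holds silicon, bromine, hydrogen and C7, and C4 has become the terminal methylene end of the double bond.

Let us write down what has to change. Si3-C5 forms. Si3-C4 breaks. C4-C7 rises to a double bond, and C7-C5 drops to a single bond. So the silicon passes from one end of a three-carbon chain to the other, and C7 stays the middle carbon of that chain on both sides of the arrow. The bromine stays on C5, and the methyl group stays on Si3.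

We will walk this path with two yardsticks. Our first yardstick is the bond: by bond order is meant the Wiberg bond order in the IAO basis. The second is the energy: energies are given in electronic energy at B3LYP-D3(BJ)/def2-SVP in the gas phase, unless something else is named, and a barrier is counted from the minimum at the reactant end of the path.

Now we watch Si3, with C4 on one side of it and C5 on the other. In the calculation, 25% into the stretch of the path in which the bonds change, the electronic energy at B3LYP-D3(BJ)/def2-SVP in the gas phase stands at 40.6 kcal/mol above the minimum at the reactant end of the path; Si3-C5 is 2.56 Å long (bond order 0.07), Si3-C4 is 2.13 Å long (0.61).

Where does the transition state lie? The transition state comes at 51% of the stretch of the path in which the bonds change. How high does that saddle point stand? The calculation gives a 52.6 kcal/mol barrier at B3LYP-D3(BJ)/def2-SVP in the gas phase, in electronic energy, above the minimum at the reactant end of the path. The same structure, taken to a second level, carries a 50.6 kcal/mol barrier at ωB97M-V/def2-TZVP//B3LYP-D3(BJ)/def2-SVP in the gas phase, in electronic energy, above the minimum at the reactant end of the path. How far have the forming and the breaking bond come at that saddle point? The two forming and breaking bonds have made 50% of their change in bond order at the transition state, on average: by that measure (under 40% early, over 60% late) it is central; where it lies on the way, in per cent of the stretch, is another measure. The path runs in one stage.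

We go on over the summit and look again at Si3, C4 and C5. Past the summit, 76% into the stretch of the path in which the bonds change, the electronic energy at B3LYP-D3(BJ)/def2-SVP in the gas phase stands at 41.2 kcal/mol above the minimum at the reactant end of the path; Si3-C5 is 2.08 Å long (bond order 0.61), Si3-C4 is 2.63 Å long (0.06). From here, the path goes on beyond the point at 76% of that stretch: the energy there is still 40.6 kcal/mol above the minimum at the product end of the path. The calculation gives a reaction energy of 0.6 kcal/mol at B3LYP-D3(BJ)/def2-SVP in the gas phase, in electronic energy, between the minima at the two ends of the path.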